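`Br[C:9]#[N+:1][O-:6].CO/[CH:5]=[CH:3]\C>>CO[C@@H:5]1[O:6][N:1]=[C:9](Br)[C@@H:3]1C`

`Br[C:9]#[N+:1][O-:6].CC/[CH:5]=[CH:3]\C>>CC[C@H:5]1[O:6][N:1]=[C:9](Br)[C@H:3]1C`

The two reactions drawn here belong to one class: read from left to right, each is a 1,3-dipolar cycloaddition of a nitrile oxide to an alkene.

The methoxy member and the ethyl member share one nitrile oxide: bromine sits on C9, C9 is triple-bonded to N1, and N1, with a positive formal charge, carries O6, with a negative one. They also share the alkene double bond C3-C5, with a methyl group on C3. In both, the new bonds are C9-C3 and O6-C5; no bond breaks as drawn, C9-N1 drops to a double bond and C3-C5 drops to a single bond. The one change is the group on C5, an atom that gains a bond: a methoxy group, attached through its oxygen, in the methoxy member, and an ethyl group in the ethyl member. Each product contains a five-membered ring of one oxygen, one nitrogen and three carbons, with bromine on the ring carbon double-bonded to nitrogen, the methyl group on the neighbouring carbon and the varied group on the carbon bonded to the ring oxygen.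

Gaps of 1.0 kcal/mol or less are left uncalled; every barrier below is computed at B3LYP-D3(BJ)/def2-SVP in the gas phase; the zero of both barriers is the separated molecules; the geometries come from B3LYP-D3(BJ)/def2-SVP for both kinds of energy, the harmonic frequencies from the same level; a free energy here means 298.15 K and an ideal gas at 1 atm for every molecule; at the saddle point the two molecules move as one: of two molecules' translation and rotation only one molecule's is left, and the free energy counts that loss where the electronic energy does not. In electronic energy one finds a barrier of 2.0 kcal/mol for the methoxy member and of 5.1 kcal/mol for the ethyl member, a gap of 3.1 kcal/mol with the methoxy member as the lower. The methoxy member comes to a barrier of 15.2 kcal/mol in free energy, the ethyl member to one of 17.6 kcal/mol: the two lie 2.4 kcal/mol apart, and the methoxy member has the lower barrier. From electronic energy to free energy the methoxy member's barrier moves by +13.2 kcal/mol and the ethyl member's by +12.5 kcal/mol; with its sign, as the ethyl member's barrier less the methoxy member's, the gap reads +3.1 kcal/mol and then +2.4 kcal/mol: a move of 0.7 kcal/mol. Taking the counted pairs of the class together, 781 pairs of 884 reactions, the same change of the kind of energy moves a barrier by 13.0 kcal/mol in the median and a pair's gap by 0.4 kcal/mol, sizes without sign; eight of ten gaps move by 0.8 kcal/mol or less; counted over the 445 pairs whose gap is called in electronic energy: the same order in free energy in 367, the other order in none, too close to call in 78; this pair is one of those counted. When a further pair of the class is taken up, the gap in electronic energy stands for the gap in free energy, give or take 0.8 kcal/mol in eight cases of ten; against a gap's 0.4 kcal/mol, a barrier's own median move is 13.0 kcal/mol: twice as much or more; what is counted is what the change of the kind of energy does to a pair's gap, not the error of the harmonic treatment. Here the gap moves by 0.7 kcal/mol, which is within the allowance of 0.8 kcal/mol; the methoxy member has the lower barrier in electronic energy and in free energy alike: the order holds.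

How often such an estimate holds was counted on some computed cases of the class; for further cases it may hold less often.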